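Here is what we have on the board: `COC(=O)[C:4](C#N)=[N+:8]=[N-:1].C[C:3](C1CC1)=[S:2]>>COC(=O)[C@:4]1(C#N)[N:8]=[N:1][C@:3](C)(C2CC2)[S:2]1`. Let us look at the atoms that react. C4, the diazo carbon, carries an ester group and a cyano group and is bonded to N8, with N1 at the end of the chain. In the other molecule, C3 carries a methyl group and a cyclopropyl ring and is double-bonded to S2. On the right, C4-S2 and N1-C3 are new bonds, so a five-membered ring closes through C4, N8, N1, C3 and S2. C4-N8 drops to a single bond, and S2-C3 drops to a single bond.

The step drawn here, read from left to right, is a 1,3-dipolar cycloaddition of a diazo compound to a thiocarbonyl group.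

We optimise the saddle point and the minima on both sides of it at B3LYP-D3(BJ)/def2-SVP. At that saddle point the reacting atoms form a ring of five atoms. Every other level here is a single point on those geometries. How high is the barrier of this step, what separates its two sides, and how far do those numbers differ from level to level?

We begin at the geometry's own level. The setting, unless another is named: electronic energy, B3LYP-D3(BJ)/def2-SVP, the gas phase, with a barrier measured from the separated molecules. Here the calculation gives a 9.8 kcal/mol barrier above the separated molecules, in electronic energy at B3LYP-D3(BJ)/def2-SVP in the gas phase. For the two sides of the step we have a reaction energy of -14.4 kcal/mol between the separate, relaxed molecules of the two sides, in electronic energy at B3LYP-D3(BJ)/def2-SVP in the gas phase.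

Now we change the basis set alone. This single point yields a 14.1 kcal/mol barrier above the separated molecules, in electronic energy at B3LYP-D3(BJ)/def2-TZVP//B3LYP-D3(BJ)/def2-SVP in the gas phase. The two sides stand at a reaction energy of -9.8 kcal/mol between the separate, relaxed molecules of the two sides, in electronic energy at B3LYP-D3(BJ)/def2-TZVP//B3LYP-D3(BJ)/def2-SVP in the gas phase. Going from B3LYP-D3(BJ)/def2-SVP to B3LYP-D3(BJ)/def2-TZVP//B3LYP-D3(BJ)/def2-SVP, in electronic energy in the gas phase, raises the barrier, counted from the separated molecules, by 4.3 kcal/mol.

Two levels come next that differ from each other in basis set alone. The first of them yields a 16.7 kcal/mol barrier above the separated molecules, in electronic energy at ωB97X-D/6-311+G(d,p)//B3LYP-D3(BJ)/def2-SVP in the gas phase. Its two sides stand at a reaction energy of -16.4 kcal/mol between the separate, relaxed molecules of the two sides, in electronic energy at ωB97X-D/6-311+G(d,p)//B3LYP-D3(BJ)/def2-SVP in the gas phase. Going from B3LYP-D3(BJ)/def2-SVP to ωB97X-D/6-311+G(d,p)//B3LYP-D3(BJ)/def2-SVP, in electronic energy in the gas phase, raises the barrier, counted from the separated molecules, by 6.9 kcal/mol.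

The second of the pair brings a 19.0 kcal/mol barrier above the separated molecules, in electronic energy at ωB97X-D/def2-TZVP//B3LYP-D3(BJ)/def2-SVP in the gas phase. For its two sides we write down a reaction energy of -14.0 kcal/mol between the separate, relaxed molecules of the two sides, in electronic energy at ωB97X-D/def2-TZVP//B3LYP-D3(BJ)/def2-SVP in the gas phase. Going from B3LYP-D3(BJ)/def2-SVP to ωB97X-D/def2-TZVP//B3LYP-D3(BJ)/def2-SVP, in electronic energy in the gas phase, raises the barrier, counted from the separated molecules, by 9.2 kcal/mol.

Two levels remain on the board, and they share their basis set. One of them brings a 17.4 kcal/mol barrier above the separated molecules, in electronic energy at M06-2X/def2-TZVP//B3LYP-D3(BJ)/def2-SVP in the gas phase. Beside it we write a reaction energy of -14.5 kcal/mol between the separate, relaxed molecules of the two sides, in electronic energy at M06-2X/def2-TZVP//B3LYP-D3(BJ)/def2-SVP in the gas phase. Going from B3LYP-D3(BJ)/def2-SVP to M06-2X/def2-TZVP//B3LYP-D3(BJ)/def2-SVP, in electronic energy in the gas phase, raises the barrier, counted from the separated molecules, by 7.6 kcal/mol.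

The last single point brings a 15.1 kcal/mol barrier above the separated molecules, in electronic energy at ωB97M-V/def2-TZVP//B3LYP-D3(BJ)/def2-SVP in the gas phase. Its two sides stand at a reaction energy of -19.2 kcal/mol between the separate, relaxed molecules of the two sides, in electronic energy at ωB97M-V/def2-TZVP//B3LYP-D3(BJ)/def2-SVP in the gas phase. Going from B3LYP-D3(BJ)/def2-SVP to ωB97M-V/def2-TZVP//B3LYP-D3(BJ)/def2-SVP, in electronic energy in the gas phase, raises the barrier, counted from the separated molecules, by 5.3 kcal/mol.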